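Start with what the forecaster could see, and what it could not. It saw the two drawn structures, the list of bonds that change, and the method to be used; it saw no energy and no computed geometry. You are in the same position for the moment, so look at the reactant `O=C1C[C@H]2[O:6][C@@H:7]12`. A four-membered ring carries a ketone, and an epoxide oxygen, O6, bridges two of the ring carbons. One of these is C7, which also bears H7 and sits next to the carbonyl carbon. Now look at the product `[O-]C1=[C+:7][C@H]([OH:6])C1`. What has happened? O6-C7 breaks, C7-H7 breaks, and O6-H7 forms, so that O6 ends as a hydroxyl group on the other ring carbon while C7 keeps only two neighbours. The three reacting atoms make a ring of three at the saddle point.

How high would you put the barrier? The forecaster reasoned that a carbon left with two neighbours should be a costly species, even beside a carbonyl group. It expected the hydrogen to pass through a badly bent arrangement on its way to oxygen. The forecaster thought that opening the fused skeleton and the neighbouring carbonyl group would take something off the cost, but it still expected a very large barrier. And the look of the transition state? The forecaster argued that a step so costly in energy should have a transition state like the product, so it placed the transition state late. It expected O6-C7 to be essentially broken there, and it expected H7 to be close to O6 already.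

Now the calculation, beginning with the geometry. For the epoxide bond, the optimised structures have O6-C7 measuring 1.44 Å at the reactant end of the path and O6-C7 measuring 1.77 Å at the transition state. On that distance, the forecast of 2.05 Å for O6-C7 was 0.28 Å too long. Where is the hydrogen? The saddle point shows O6-H7 measuring 1.11 Å and C7-H7 measuring 1.44 Å. The forecast of 1.25 Å for O6-H7 was 0.14 Å too long, which counts as a hit.

How far have the bonds come? A word on the scales: the charges are IAO charges and the bond orders are of Wiberg's kind, in the IAO basis, at B3LYP-D3(BJ)/def2-SVP. On these scales, O6-H7 stands at 62% of its change in bond order at the transition state, and C7-H7 stands at 63% of its change in bond order. For the epoxide bond, O6-C7 stands at 59% of its change in bond order. As for the position on the path, the blind forecast that the transition state would be late holds: the transition state is late.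

Last, the energy, and you need the convention for it: what follows is electronic energy at ωB97M-V/def2-TZVP on geometries from B3LYP-D3(BJ)/def2-SVP in the gas phase wherever nothing else is named, with each barrier counted from the minimum at the reactant end of the path. The calculation finds a barrier in electronic energy above the minimum at the reactant end of the path at ωB97M-V/def2-TZVP//B3LYP-D3(BJ)/def2-SVP in the gas phase that comes to 69.7 kcal/mol. Set against this number, the blind forecast of 55.0 kcal/mol for the barrier in electronic energy above the minimum at the reactant end of the path at ωB97M-V/def2-TZVP//B3LYP-D3(BJ)/def2-SVP in the gas phase was 14.7 kcal/mol too low.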